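Let us put both molecules on the board and read what sits on the reacting atoms. In `C=C[C:6]#[N+:9][O-:4]` the carbon C6 carries a vinyl group on one side and is triply bonded to N9 on the other; N9 bears the formal positive charge and O4, its neighbour, the formal negative one. In `CS[CH:8]=[CH2:2]` the alkene carbon C8 carries the methylthio group, while C2 is a plain methylene end.

Now we draw the product, `C=C[C:6]1=[N:9][O:4][CH2:2][C@H:8]1SC`. C6-C8 is a new bond, and O4-C2 is a new bond as well. The bond C6-N9 drops to a double bond, and C8-C2 drops to a single bond. So the sulfur-bearing carbon ends up next to the vinyl-bearing carbon, and the methylene end is attached to oxygen. At the saddle point the reacting atoms form a ring of five atoms: C6, N9, O4, C2 and C8.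

The saddle point and the minima on both sides are optimised at B3LYP-D3(BJ)/def2-SVP; each further level is a single point on those geometries. Before any number goes on the board we fix our convention: energies are given in electronic energy at B3LYP-D3(BJ)/def2-SVP in the gas phase, unless something else is named, and a barrier is counted from the separated molecules.

What do we want to know? How high is the climb to this saddle point, and by how much does the number differ when we take it at one of the other three levels?

We take the shifts first, starting with the two levels that keep the name of the geometry's own functional. In the calculation, going from B3LYP-D3(BJ)/def2-SVP to B3LYP/6-31G(d)//B3LYP-D3(BJ)/def2-SVP, in electronic energy in the gas phase, raises the barrier, counted from the separated molecules, by 7.0 kcal/mol (this shift includes the effect of dropping the dispersion correction). For the triple-zeta level, going from B3LYP-D3(BJ)/def2-SVP to B3LYP-D3(BJ)/def2-TZVP//B3LYP-D3(BJ)/def2-SVP, in electronic energy in the gas phase, raises the barrier, counted from the separated molecules, by 3.4 kcal/mol. Then we turn to the remaining level, and here going from B3LYP-D3(BJ)/def2-SVP to PBE0-D3(BJ)/def2-SVP//B3LYP-D3(BJ)/def2-SVP, in electronic energy in the gas phase, moves the barrier, counted from the separated molecules, by 0.6 kcal/mol, which counts as about the same.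

Now we write the barriers themselves beside the drawing, in the same order of levels. Computed for this one saddle point, on the geometries optimised at B3LYP-D3(BJ)/def2-SVP, the saddle point's and those of the minima on both sides, the barrier in electronic energy above the separated molecules in the gas phase comes to 11.4 kcal/mol at B3LYP-D3(BJ)/def2-SVP, 18.4 kcal/mol at B3LYP/6-31G(d), 14.8 kcal/mol at B3LYP-D3(BJ)/def2-TZVP and 12.0 kcal/mol at PBE0-D3(BJ)/def2-SVP.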